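`Fc1ccccc1[C:4]#[N+:2][S-:7].C/[CH:5]=[CH:6]\C=O`

Start with the drawing. C4 is the carbon of the nitrile sulfide and carries the group that varies. N2 sits next to it, and S7 stands at the end of the chain. The partner is the same every time: C5 carries a methyl group, C6 carries the aldehyde group, and the two are joined by a double bond with methyl and aldehyde on the same side. The 2-fluorophenyl member as a whole, with labels on the reacting atoms, is `Fc1ccccc1[C:4]#[N+:2][S-:7].C/[CH:5]=[CH:6]\C=O>>C[C@@H:5]1[C:4](c2ccccc2F)=[N:2][S:7][C@@H:6]1C=O`. The four nitrile sulfides are `Fc1ccccc1C#[N+][S-]` for 2-fluorophenyl, `[S-][N+]#Cc1ccc(Cl)cc1` for 4-chlorophenyl, `CCCC#[N+][S-]` for propyl and `COC(=O)CC#[N+][S-]` for (methoxycarbonyl)methyl.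

What changes as drawn is shared by all four. C4-C5 forms and S7-C6 forms, so two new bonds tie the partners together. C5-C6 drops to a single bond. C4-N2, a triple bond as drawn in the reactant, is a double bond as drawn in the product. Each product holds a five-membered ring with one sulfur and one nitrogen in it, and the methyl and aldehyde groups sit on neighbouring ring carbons. The varied group ends up on the ring carbon that is double-bonded to nitrogen. For the record of what the ring looks like, the propyl product is `CCCC1=NS[C@@H](C=O)[C@H]1C` and the 4-chlorophenyl product is `C[C@H]1C(c2ccc(Cl)cc2)=NS[C@H]1C=O`.

Now what differs. The variation sits directly on C4, a reacting atom, and C4 is the atom that meets C5 with its methyl group. The members fall into two pairs by the atom bonded to C4. In the aryl pair, that atom is a carbon of a benzene ring. The 2-fluorophenyl ring has its fluorine on the position right next to the point of attachment, and the 4-chlorophenyl ring has its chlorine on the position opposite. In the other pair, that atom is a methylene carbon. In propyl the chain simply goes on for two further carbons, and in (methoxycarbonyl)methyl the methylene leads straight to an ester carbonyl with its methoxy group. That is all the drawing gives me.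

What should the group on C4 do to the barrier? The forecaster reasoned that the enal carbons would accept from the carbon and sulfur ends of the dipole in a normal-demand cycloaddition. It reasoned that filled end orbitals kept high and localized would bring the barrier down. The forecaster argued that conjugation would stabilize the reactant, and that this stabilization would have to be paid back at the transition state. The forecaster reasoned that the propyl member would have the lowest barrier because a plain alkyl group would donate and offer no conjugation. The forecaster expected that the (methoxycarbonyl)methyl member would come a little above propyl because the ester would pull electron density inductively. The forecaster thought that both aryl rings would conjugate with the dipole and stabilize it in the reactant, and that a flat ring beside the methyl on C5 would add to the cost. Both aryl members should therefore lie above both alkyl cases. It reasoned that the 4-chlorophenyl ring would stay coplanar and conjugated, and that its chlorine would lower the donor orbital of the dipole. This member should then have the highest barrier of the four. The forecaster mistakenly expected that the ortho fluorine would push its ring somewhat out of plane and weaken the conjugation, though in the reactant the dipole is linear and has no plane for the ring to twist out of. On the forecaster's premise, the 2-fluorophenyl member should lie below the 4-chlorophenyl member but above both alkyl groups.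

Now the energies. Unless something else is named, an energy here is an electronic energy at ωB97M-V/def2-TZVP on geometries from B3LYP-D3(BJ)/def2-SVP in the gas phase, and a barrier is counted from the separated molecules.

How high are the four barriers?

The blind forecast that the barriers would rise in the order the propyl member, the (methoxycarbonyl)methyl member, the 2-fluorophenyl member and the 4-chlorophenyl member stays open: the calculation does not settle it: in rising order of the barrier in electronic energy above the separated molecules at ωB97M-V/def2-TZVP//B3LYP-D3(BJ)/def2-SVP in the gas phase: the 2-fluorophenyl member, 6.8 kcal/mol, and the (methoxycarbonyl)methyl member, 6.9 kcal/mol, and the propyl member, 7.2 kcal/mol, and the 4-chlorophenyl member, 7.4 kcal/mol, about the same. The whole set covers a range of 0.6 kcal/mol between the lowest and the highest value of the barrier in electronic energy above the separated molecules at ωB97M-V/def2-TZVP//B3LYP-D3(BJ)/def2-SVP in the gas phase in the series.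

Next quantity: the reaction energy. Does it separate the two pairs from the drawing? In rising order of the reaction energy in electronic energy between the separate, relaxed molecules of the two sides at ωB97M-V/def2-TZVP//B3LYP-D3(BJ)/def2-SVP in the gas phase: the (methoxycarbonyl)methyl member, -52.9 kcal/mol; the 2-fluorophenyl member, -48.9 kcal/mol, and the 4-chlorophenyl member, -48.8 kcal/mol, about the same; the propyl member, -47.7 kcal/mol.

Now the saddle point itself, starting with a note for my later self on the numbers: the charges are IAO charges and the bond orders are of Wiberg's kind, in the IAO basis, at B3LYP-D3(BJ)/def2-SVP. On where the saddle point lies along the path, the transition state is early in all four members.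

How long are the two new contacts in each member? The aryl pair has C4-C5 at 2.18 Å and S7-C6 at 2.76 Å at the transition state of the 2-fluorophenyl member, beside C4-C5 at 2.21 Å and S7-C6 at 2.78 Å at the transition state of the 4-chlorophenyl member. The pair with a methylene on the varied position has C4-C5 at 2.18 Å and S7-C6 at 2.79 Å at the transition state of the propyl member, beside C4-C5 at 2.20 Å and S7-C6 at 2.81 Å at the transition state of the (methoxycarbonyl)methyl member.

Then the charges, one atom at a time, beginning with the carbon that bears the varied group. The aryl pair shows C4 with a charge of 0.11 e at the transition state of the 2-fluorophenyl member and C4 with a charge of 0.11 e at the transition state of the 4-chlorophenyl member. The methylene pair shows C4 with a charge of 0.12 e at the transition state of the (methoxycarbonyl)methyl member and C4 with a charge of 0.13 e at the transition state of the propyl member.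

Over on the enal side, one aryl case has C5 with a charge of -0.11 e at the transition state of the 2-fluorophenyl member and C6 with a charge of -0.19 e. One methylene case has C5 with a charge of -0.11 e at the transition state of the propyl member and C6 with a charge of -0.19 e.

Last atom to check is the sulfur. In rising order of the charge on S7 at the transition state: the propyl member, 0.05 e, and the (methoxycarbonyl)methyl member, 0.06 e, about the same; the 2-fluorophenyl member, 0.09 e, and the 4-chlorophenyl member, 0.09 e, about the same.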